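In molecule A, `O1[C@H]([C@H:6]([C:1](=[O:4])[N:3]2[CH2:5]CN(C[CH2:2]2)Cc2cc(C)ccc2)[O:7]C1(C)C)C(=O)Nc1nc2c(cccc2)s1`, a benzene ring bearing a methyl group is joined through a methylene bridge to one nitrogen of a piperazine ring. The other piperazine nitrogen, N3, is bonded to the carbonyl carbon C1, and C1 is bonded to C6 of a dioxolane ring. That ring has a dimethyl-substituted carbon between its oxygens, and the carbon next to C6 carries a further amide whose nitrogen leads to a benzothiazole. In molecule B, `c1(c2c3c(ncnc3N3[C@@H](CCO2)[CH2:11][N:12]([C@H:10](C3)C)[C:8](=[O:9])[CH:13]=C)c(F)c1-c1c(O)cccc1F)Cl`, a quinazoline carries chlorine, fluorine and a phenyl ring with hydroxy and fluorine substituents. One piperazine nitrogen is bonded directly to the pyrimidine part of the quinazoline, and an ethylene chain runs from the adjacent piperazine carbon to an oxygen on the benzo part, closing a further ring fused to both. The remaining piperazine nitrogen, N12, holds a propenoyl group. Behind both geometries and energies stands OrbMol v2, which is a neural network potential. At the moving part, both drawings present a carbonyl carbon bonded to a piperazine nitrogen: C1-N3 and C8-N12. In each the step is a turn around the bond from carbon to nitrogen in a tertiary amide. The carbonyl carbons differ in their remaining partner: C1 holds C6, a saturated ring carbon bearing O7, whereas C8 holds C13, an alkene carbon ending in a terminal methylene. The nitrogens differ in their flanks as well: C2 and C5 are both methylene carbons, whereas C10 carries a methyl group and C11 is a methylene carbon.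

In the first minimum C2 of molecule A stands on the side of O4, and in the second minimum C5 does. In the first minimum the dihedral angle O4-C1-N3-C2 of molecule A is about 5°, at the saddle point 64°, in the second minimum about -175°; the dihedral angle O4-C1-N3-C5 of molecule A moves from about 180° through -62° in the transition structure to about 0°. At the transition state C2 and C5 of molecule A straddle the carbonyl plane and lean toward O4. C1-N3 of molecule A goes from 1.35 Å in the first minimum to 1.43 Å at the saddle and to 1.36 Å in the second minimum; the sum of the three bond angles at N3 of molecule A goes from 360° in the first minimum to about 335° at the transition state and to 360° in the second minimum. At the saddle point C1-O4 of molecule A comes to 1.20 Å; it is 1.22 Å in the first minimum and 1.22 Å in the second minimum; C1-C6 of molecule A reads 1.52 Å at the saddle point, against 1.54 Å in the first minimum and 1.54 Å in the second minimum. The group joined through C1-C6 of molecule A turns as well: the dihedral angle N3-C1-C6-O7 of molecule A goes from about -70° in the first minimum to -164° at the transition state and to about -175° in the second minimum. The carbonyl oxygen and the dioxolane ring stay attached throughout, and every ring keeps its bonds. The measure is gas-phase electronic energy, from the starting minimum. The rotation crosses a saddle point 20.3 kcal/mol above the start for molecule A. Each barrier comes from one starting conformer only. The end of molecule A lies 1.9 kcal/mol above the start, which leaves a barrier of 18.4 kcal/mol for the way back of molecule A. One saddle point was computed in each molecule, and others may exist.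

C10 and C11 of molecule B trade places: C10 is on the side of O9 in the first minimum, C11 in the second minimum. C8-N12 of molecule B moves from 1.38 Å through 1.45 Å in the transition state to 1.38 Å. C13-C8 of molecule B turns as well on the way. OrbMol v2 approximates ωB97M-V with def2-TZVPD. The rotation here crosses a 14.2 kcal/mol barrier for molecule B. The barrier of molecule A is 6.1 kcal/mol higher than that of molecule B. Counted from the start, the final form of molecule B is 4.2 kcal/mol higher. These molecules differ in more than the groups beside the axis.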